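Read from the drawing, the reactant `N[C@@:7]12[C@H]3[C@@H:5]4[C@@H]([C@@H:3]41)[C@:4]32N` is a closed cage of six carbons in which every carbon is bonded to three other cage carbons. Two of them, C7 and C4, each bear an amino group, and these two carbons are directly joined. C3 and C5 each bear a hydrogen. C3 is a neighbour of C7 and of C5, whereas C4 and C5 are not bonded in the cage. In the product `N[C:7]1=[CH:3][C@@H]2[C@@H:5]3[C@H]1[C@:4]23N` the amino group on C7 stands on a double bond, and the amino group on C4 stands on a saturated carbon shared by two three-membered rings. Three bonds differ as drawn: C4-C7 breaks, C3-C5 breaks, and C4-C5 forms. C7-C3 rises to a double bond. The four reacting atoms form a ring of four at the transition state.

From the structures alone, the forecaster reasoned that opening the cage would release a great deal of energy. It reasoned that a transition state on such a path should still look like the cage. The forecaster argued that each nitrogen lone pair would stabilise a developing open-shell or cationic centre on its own carbon, so that the bond between the two amino-bearing carbons should be the cheapest to stretch. It therefore expected that bond to give way ahead of the bond between the two hydrogen-bearing carbons. The forecaster pictured one transition state but a path in two recognisable parts, with rupture of the doubly substituted bond expected to come first and the new bond expected to close along with the second rupture. The forecaster also thought that the two amino groups should bring the barrier down relative to an unsubstituted cage.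

Two conventions are needed for following the path. On energies, unless something else is named, an energy here is an electronic energy at B3LYP-D3(BJ)/def2-SVP in the gas phase, and a barrier is counted from the minimum at the reactant end of the path. On the bonds, the bond orders are of Wiberg's kind, in the IAO basis.

The place to look at the reactant end is the bond between the two amino-bearing carbons, set against the other two changing contacts: at 3% of the stretch of the path in which the bonds change the electronic energy at B3LYP-D3(BJ)/def2-SVP in the gas phase is 13.6 kcal/mol above the minimum at the reactant end of the path, with C4-C5 at 2.18 Å (bond order 0.02), C4-C7 at 1.75 Å (0.79), C3-C5 at 1.54 Å (0.97). The next thing to watch is the second cage bond and the contact across the four-membered ring, at the top of the profile: at 35% of that stretch the energy is 36.9 kcal/mol, with C4-C5 at 2.14 Å (bond order 0.22), C4-C7 at 2.00 Å (0.46), C3-C5 at 1.93 Å (0.66). For the climb, the calculation gives a barrier of 36.9 kcal/mol in electronic energy above the minimum at the reactant end of the path at B3LYP-D3(BJ)/def2-SVP in the gas phase. A single-point energy on the same geometries gives a barrier of 42.3 kcal/mol in electronic energy above the minimum at the reactant end of the path at ωB97M-V/def2-TZVP//B3LYP-D3(BJ)/def2-SVP in the gas phase. On the height of the barrier, the blind forecast of 28.0 kcal/mol for the barrier in electronic energy above the minimum at the reactant end of the path at B3LYP-D3(BJ)/def2-SVP in the gas phase came out 8.9 kcal/mol too low.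

Where does the transition state lie along the bond changes? On its position, the blind forecast that the transition state would be early holds: judged by how far the bond changes have come, the transition state is early.

Which of the bonds changes when? For the breaking bond at the amino carbons and the forming bond, the calculation finds that along the path C4-C7 changes before C4-C5. On the two breaking bonds, the blind forecast that C4-C7 would change before C3-C5 along the path has the numbers leaning in its favour: they put C4-C7 ahead, though not by enough on every measure for a firm call. On the shape of the path, the forecast that the path would run in two stages does not hold: the path has a single stage.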